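The question is how high the barrier of the step below is, and how far the quoted number depends on the way it is counted. The step as drawn is `c1ccc([C:8]#[N+:1][S-:2])cc1.C1CC1[CH:6]=[CH2:9]>>c1ccc([C:8]2=[N:1][S:2][C@@H:6](C3CC3)[CH2:9]2)cc1`. A phenyl group sits on C8, and C8 is joined by a triple bond to N1, which carries S2. N1 bears the positive formal charge and S2 the negative one. On the other partner a cyclopropyl group sits on C6, while C9 is a bare methylene end. Two bonds form, C8-C9 and S2-C6. Then C8-N1 drops to a double bond and C9-C6 drops to a single bond. The product holds a five-membered ring.

As drawn, from left to right, this step is a 1,3-dipolar cycloaddition of a nitrile sulfide to an alkene.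

The forecaster reasoned that the dipole should be fragile, with a weak nitrogen-sulfur bond and a shallow bending potential. It reasoned that distorting the dipole toward its bent shape should cost little. The alkene was thought to be open to attack. That ease of bending and that open alkene should keep the barrier down. The forecaster reasoned that the step should release energy, since two pi bonds give way to two sigma bonds. A dipole this unstable should add further to that release.

Here the level is ωB97M-V/def2-TZVP//B3LYP-D3(BJ)/def2-SVP in the gas phase, energies are told in electronic energy and a barrier is measured from the separated molecules, save where something else is named. The calculation finds a 9.6 kcal/mol barrier in electronic energy above the separated molecules at ωB97M-V/def2-TZVP//B3LYP-D3(BJ)/def2-SVP in the gas phase. On the height of the climb, the blind forecast of 12.0 kcal/mol for the barrier in electronic energy above the separated molecules at ωB97M-V/def2-TZVP//B3LYP-D3(BJ)/def2-SVP in the gas phase came out 2.4 kcal/mol too high.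

The same saddle point also carries a 16.2 kcal/mol barrier in electronic energy above the complex of the two partners at ωB97M-V/def2-TZVP//B3LYP-D3(BJ)/def2-SVP in the gas phase. The distance between the two zeros can also be stated directly. Counted from the complex of the two partners the barrier in electronic energy at B3LYP-D3(BJ)/def2-SVP in the gas phase is 8.1 kcal/mol higher than counted from the separated molecules. Keep basis-set superposition in mind: with a double-zeta basis, partners that sit close use each other's basis functions, so the complex and the saddle point both come out a few kcal/mol too low relative to the separated molecules.

The next question is the level of theory, with the geometries held fixed. One set of structures, the saddle point and the minima on both sides as optimised at B3LYP-D3(BJ)/def2-SVP, gives a barrier in electronic energy above the separated molecules in the gas phase of 4.6 kcal/mol at B3LYP-D3(BJ)/def2-SVP, 13.0 kcal/mol at B3LYP/6-31G(d), 4.7 kcal/mol at B3LYP-D3(BJ)/6-31G(d), 4.1 kcal/mol at PBE0-D3(BJ)/def2-SVP and 9.6 kcal/mol at ωB97M-V/def2-TZVP. Three shifts belong to this comparison. First, with B3LYP-D3(BJ)/def2-SVP as the reference, B3LYP/6-31G(d)//B3LYP-D3(BJ)/def2-SVP gives a barrier, counted from the separated molecules, that is 8.4 kcal/mol higher, in electronic energy in the gas phase. Second, with B3LYP-D3(BJ)/def2-SVP as the reference, B3LYP-D3(BJ)/6-31G(d)//B3LYP-D3(BJ)/def2-SVP moves the barrier, counted from the separated molecules, by no more than 0.1 kcal/mol, in electronic energy in the gas phase: the two values count as about the same. Third, with B3LYP-D3(BJ)/def2-SVP as the reference, PBE0-D3(BJ)/def2-SVP//B3LYP-D3(BJ)/def2-SVP moves the barrier, counted from the separated molecules, by no more than 0.5 kcal/mol, in electronic energy in the gas phase: the two values count as about the same.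

The continuum media come last, two models for each of two solvents. Here at B3LYP-D3(BJ)/def2-SVP, in electronic energy, a conductor-like polarizable continuum model of acetonitrile in place of the gas phase raises the barrier, counted from the separated molecules, by 2.2 kcal/mol, and at B3LYP-D3(BJ)/def2-SVP, in electronic energy, the SMD (solvation model based on density) continuum model of acetonitrile in place of the gas phase raises the barrier, counted from the separated molecules, by 2.6 kcal/mol. Then at B3LYP-D3(BJ)/def2-SVP, in electronic energy, a conductor-like polarizable continuum model of toluene in place of the gas phase raises the barrier, counted from the separated molecules, by 1.1 kcal/mol, and at B3LYP-D3(BJ)/def2-SVP, in electronic energy, the SMD (solvation model based on density) continuum model of toluene in place of the gas phase raises the barrier, counted from the separated molecules, by 2.1 kcal/mol.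

What remains is where the step leads. The path closes with a reaction energy of -45.4 kcal/mol in electronic energy between the minima at the two ends of the path at ωB97M-V/def2-TZVP//B3LYP-D3(BJ)/def2-SVP in the gas phase. The geometry's own functional gives a reaction energy of -36.2 kcal/mol in electronic energy between the minima at the two ends of the path at B3LYP-D3(BJ)/def2-SVP in the gas phase. The separated sides show a reaction energy of -52.0 kcal/mol in electronic energy between the separate, relaxed molecules of the two sides at ωB97M-V/def2-TZVP//B3LYP-D3(BJ)/def2-SVP in the gas phase. The blind forecast of -50.0 kcal/mol for the reaction energy in electronic energy between the separate, relaxed molecules of the two sides at ωB97M-V/def2-TZVP//B3LYP-D3(BJ)/def2-SVP in the gas phase came out 2.0 kcal/mol too high, which counts as a hit.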